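`CS[C:5](=[S:3])[O:4][c:6]1ccccc1OC(C)=O`

C5 carries a methylthio group, a double bond to S3 and a single bond to O4. O4 links C5 to C6 of a benzene ring, and the ring carbon next to C6 bears an acetoxy group. The step as drawn is `CS[C:5](=[S:3])[O:4][c:6]1ccccc1OC(C)=O>>CS[C:5]([S:3][c:6]1ccccc1OC(C)=O)=[O:4]`.

Across the arrow, C6-S3 forms and C6-O4 breaks. O4-C5 rises to a double bond, and C5-S3 drops to a single bond. The step drawn here, read from left to right, is a 1,3 shift of an aryl group from oxygen to sulfur in O-aryl thiono compounds.

How high is the saddle point between these two structures? Which number belongs to which kind of energy? From which point does the count start? And where does the step end?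

Height comes first, and it needs a convention: unless the sentence names something else, read every energy as electronic energy at ωB97M-V/def2-TZVP on geometries from B3LYP-D3(BJ)/def2-SVP in the gas phase and every barrier as measured from the reactant at its lowest located minimum. For the saddle point, the calculation finds a barrier that comes to 43.4 kcal/mol above the reactant at its lowest located minimum, in electronic energy at ωB97M-V/def2-TZVP//B3LYP-D3(BJ)/def2-SVP in the gas phase.

What happens as the kind of energy changes? Zero-point energy comes first and brings a barrier that comes to 41.6 kcal/mol above the reactant at its lowest located minimum, in electronic energy with zero-point energy at ωB97M-V/def2-TZVP//B3LYP-D3(BJ)/def2-SVP in the gas phase. Enthalpy is the next kind, with a barrier that comes to 41.6 kcal/mol above the reactant at its lowest located minimum, in enthalpy at ωB97M-V/def2-TZVP//B3LYP-D3(BJ)/def2-SVP in the gas phase. Free energy comes next, with a barrier that comes to 41.5 kcal/mol above the reactant at its lowest located minimum, in free energy (harmonic, 1 atm) at ωB97M-V/def2-TZVP//B3LYP-D3(BJ)/def2-SVP in the gas phase. Going from electronic energy to free energy (harmonic, 1 atm) at B3LYP-D3(BJ)/def2-SVP in the gas phase lowers the barrier, counted from the reactant at its lowest located minimum, by 1.9 kcal/mol. A separate treatment of the low modes brings a barrier that comes to 41.6 kcal/mol above the reactant at its lowest located minimum, in free energy (low modes after Grimme, 1 atm) at ωB97M-V/def2-TZVP//B3LYP-D3(BJ)/def2-SVP in the gas phase.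

One choice remains for a free energy. The standard state names the pressure or concentration at which each species is counted in a free energy: a fixed concentration for dissolved species, a fixed pressure for gases. On the concentration scale, the calculation arrives at a barrier that comes to 41.5 kcal/mol above the reactant at its lowest located minimum, in free energy (harmonic, 1 M) at ωB97M-V/def2-TZVP//B3LYP-D3(BJ)/def2-SVP in the gas phase, and with the low modes treated separately at a barrier that comes to 41.6 kcal/mol above the reactant at its lowest located minimum, in free energy (low modes after Grimme, 1 M) at ωB97M-V/def2-TZVP//B3LYP-D3(BJ)/def2-SVP in the gas phase.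

From where is the count made? One molecule rearranges here, and the minimum at the reactant end of the path is a starting point of its own. The step shows a barrier that comes to 43.4 kcal/mol above the minimum at the reactant end of the path, in electronic energy at ωB97M-V/def2-TZVP//B3LYP-D3(BJ)/def2-SVP in the gas phase.

Where does the step lead? The step has a -12.7 kcal/mol reaction energy between the minima at the two ends of the path, in electronic energy at B3LYP-D3(BJ)/def2-SVP in the gas phase. The path closes with a -14.7 kcal/mol reaction energy between the minima at the two ends of the path, in electronic energy at ωB97M-V/def2-TZVP//B3LYP-D3(BJ)/def2-SVP in the gas phase.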